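The bonds to be made in `COC(=O)[C:6]#[N+:3][N-:2]C.COC(=O)OC[C:4]#[CH:7]>>COC(=O)OC[c:4]1[c:6](C(=O)OC)[n:3][n:2](C)[cH:7]1` are C6-C4 and N2-C7, and no bond has to be broken outright; the triple bonds C6-N3 and C4-C7 of the reactants become bonds of a ring. As drawn, from left to right, this step is a 1,3-dipolar cycloaddition of a nitrile imine to an alkyne. The nitrile imine `C[N-:2][N+:3]#[C:6]C(=O)OC` is a linear three-atom unit as drawn, running from C6 through N3 to N2. C6 carries a methyl ester group and is tied to N3 by the triple bond. N3 bears the formal positive charge, while N2 bears the formal negative charge and a methyl group. The alkyne `[CH:7]#[C:4]COC(=O)OC` is terminal: C7 carries the hydrogen of the triple bond, and C4 carries a methylene group whose oxygen belongs to a methyl carbonate group. Each end of the three-atom unit meets one end of the alkyne. The ester-bearing carbon C6 is joined to the substituted alkyne carbon C4, and the methylated nitrogen N2 is joined to the terminal carbon C7. What is new in the product `COC(=O)OC[c:4]1[cH:7][n:2](C)[n:3][c:6]1C(=O)OC` is a five-membered pyrazole ring, with the ester group and the methylene carbonate side chain on the neighbouring ring carbons C6 and C4.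

Geometries from B3LYP-D3(BJ)/def2-SVP; on them electronic energies in the gas phase, barriers from the separated molecules. The barrier of this step: 8.2 kcal/mol at M06-2X/def2-TZVP; 6.1 kcal/mol at ωB97M-V/def2-TZVP; the move, -2.1 kcal/mol. Eight of ten of the 112 steps of its class computed alike show a move between -2.1 kcal/mol and -1.1 kcal/mol, with a median of -1.5 kcal/mol: this step lies at the lower edge of that span. Take the barrier at M06-2X/def2-TZVP of a next step computed alike and add the median of its class; the barrier at ωB97M-V/def2-TZVP should lie within 0.6 kcal/mol of that: in the class itself that held for eight of ten or more of the steps. Taken as it is, this step's barrier at M06-2X/def2-TZVP misses the one at ωB97M-V/def2-TZVP by 2.1 kcal/mol; adding the median gives 6.7 kcal/mol and leaves 0.6 kcal/mol: within the allowance. The 112 steps counted do not include this step.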